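`C/[N+:1]([O-:7])=[CH:9]/c1ccc(Cl)cc1.C/[CH:4]=[CH:8]/[N+](=O)[O-]`

Which bonds have to be made, and which have to lose order, among N1, O7, C9, C4 and C8 in `C/[N+:1]([O-:7])=[CH:9]/c1ccc(Cl)cc1.C/[CH:4]=[CH:8]/[N+](=O)[O-]>>C[N:1]1[O:7][C@H:8]([N+](=O)[O-])[C@@H:4](C)[C@H:9]1c1ccc(Cl)cc1`? As drawn, from left to right, this step is a 1,3-dipolar cycloaddition of a nitrone to an alkene.

C9-C4 and O7-C8 are the two new bonds. C9-N1 drops to a single bond, and C4-C8 drops to a single bond. N1-O7 is drawn as a single bond on both sides of the arrow. None of these bonds is broken outright.

What are the two molecules? In the nitrone, N1 bears a methyl group and a formal positive charge. It is joined to O7, which bears the formal negative charge, and doubly bonded to C9. C9 carries one hydrogen and a phenyl ring with a chlorine opposite the point of attachment. In the alkene, C4 carries a methyl group and one hydrogen, and C8 carries a nitro group and one hydrogen. The methyl and nitro groups stand trans across the double bond as drawn.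

Which end meets which? C9, the carbon with the aryl ring, meets C4, the carbon with the methyl group. O7 meets C8, the carbon with the nitro group. The calculated transition state is the endo one, and at that saddle point the reacting atoms form a ring of five atoms.

What does the product hold? A new five-membered ring runs through N1, O7, C8, C4 and C9. The formal charges on N1 and O7 are gone. C8, C4 and C9 are now three stereocentres, each drawn with a defined configuration and each with one hydrogen.

Both barriers are electronic energies in the gas phase, counted from the separated molecules, on geometries from B3LYP-D3(BJ)/def2-SVP. The barrier of this step: 20.2 kcal/mol at B3LYP/def2-SVP; 8.9 kcal/mol at B3LYP-D3(BJ)/def2-SVP; the move, -11.3 kcal/mol. In its class, 299 steps computed alike, the same change comes to -8.6 kcal/mol in the median and to between -10.1 kcal/mol and -7.3 kcal/mol in eight of ten: this step lies under the lower end of that span. What to allow for on a next step of this class computed alike: 1.5 kcal/mol around the barrier at B3LYP/def2-SVP with the class's median added, as in eight of ten or more of these steps. For this step the sum is 11.6 kcal/mol and the barrier at B3LYP-D3(BJ)/def2-SVP 8.9 kcal/mol: 2.7 kcal/mol apart, outside the allowance; without the median added the miss is 11.3 kcal/mol; this step is itself among the 299 steps counted.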